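We begin where the forecaster began, with the two structures on the board: `CCC(C)=[C:6]=[O:3].CC(C)[CH:8]=[C:1]=O>>CC/C(C)=[C:6]1\[O:3][C:1](=O)[C@@H:8]1C(C)C`. The forecaster thought at once of C8 reaching for the central carbon C6.

The step drawn here, read from left to right, is a [2+2] cycloaddition of two ketenes to a 4-alkylidene beta-lactone (the diketene type).

The product as drawn carries a four-membered ring. C8-C6 and C1-O3 are the two bonds that form. Partner A is `CCC(C)=[C:6]=[O:3]`, which bears O3 and C6, and partner B is `CC(C)[CH:8]=[C:1]=O`, which bears C1 and C8.

The forecaster reasoned that C8 would act as the nucleophile and C6 as the electrophile. It expected O3 to swing in onto C1 only once the carbon-carbon contact had developed. The forecaster reasoned that the ethyl and methyl groups of partner A would make C6 less electrophilic. It thought that the isopropyl group of partner B would make C8 a stronger nucleophile and would also stand in the way of the new bond. The forecaster concluded that the net effect should be a barrier above that of the unsubstituted pair. It argued that the cost of bringing two molecules together would come on top of the electronic barrier.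

The forecaster expected the forming carbon-carbon bond to be much shorter than the forming carbon-oxygen bond at the transition state. It reasoned that C1-O3 would still be long there, since that bond should close past the transition state. The forecaster judged that one bond partly made and the other scarcely begun would place the transition state between the two ends. It concluded that the transition state would be central.

Now we turn to the calculation and ask what the saddle point looks like. The optimised structure has a single imaginary frequency of 491i cm-1, and the path has a single stage.

The carbon-carbon bond in the making shows C8-C6 at 1.97 Å at the transition state. The forecast of 2.05 Å for C8-C6 came out 0.08 Å too long, which counts as a hit. On the oxygen side, the structure shows C1-O3 at 2.16 Å. The forecast of 2.45 Å for C1-O3 came out 0.29 Å too long. For scale we also want C8-C6 at 1.51 Å at the product end of the path and C1-O3 at 1.38 Å.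

How far have the bonds come at this point? We need one convention for that question: the charges are IAO charges and the bond orders are of Wiberg's kind, in the IAO basis, at B3LYP-D3(BJ)/def2-SVP. The two bonds that form carry a C8-C6 bond order of 0.45 at the transition state and a C1-O3 bond order of 0.19. Beside them stand a C8-C1 bond order of 1.33 and a C6-O3 bond order of 1.52. Along the path C1-O3 lags behind C8-C6, with a synchronicity of 0.59 at the transition state. C8-C6 has covered 45% of the way to its product bond order at the transition state, and C1-O3 has covered 19% of the way to its product bond order. The two forming bonds have made 32% of their change in bond order on average. The blind forecast that the transition state would be central does not hold: the transition state is early.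

What remains is the energy of all this, and we state our terms: what follows is free energy (low modes after Grimme, 1 atm) at ωB97X-D/def2-TZVP on geometries from B3LYP-D3(BJ)/def2-SVP in the gas phase wherever nothing else is named, with each barrier counted from the separated molecules. The overall step comes with a -16.2 kcal/mol reaction energy in free energy (low modes after Grimme, 1 atm) between the separate, relaxed molecules of the two sides at ωB97X-D/def2-TZVP//B3LYP-D3(BJ)/def2-SVP in the gas phase.

Next we pull the two partners apart at the saddle point and look at each one. The electronic distortion energy of partner A at B3LYP-D3(BJ)/def2-SVP in the gas phase, 19.6 kcal/mol, is larger than that of partner B, 11.6 kcal/mol. The 19.6 kcal/mol of electronic energy to distort partner A, the 11.6 kcal/mol of electronic energy to distort partner B and the electronic interaction energy of -10.8 kcal/mol between them add up to the barrier of 20.4 kcal/mol in electronic energy above the separated molecules at B3LYP-D3(BJ)/def2-SVP in the gas phase. On the orbital side, the gap from the HOMO of partner A to the LUMO of partner B at B3LYP-D3(BJ)/def2-SVP, 4.9 eV, is smaller than the gap from the HOMO of partner B to the LUMO of partner A at B3LYP-D3(BJ)/def2-SVP, 5.4 eV.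

Now the climb in free energy, level by level: the barrier in free energy (low modes after Grimme, 1 atm) above the separated molecules in the gas phase, always with the saddle point and the minima on both sides as optimised at B3LYP-D3(BJ)/def2-SVP, comes to 35.1 kcal/mol at B3LYP-D3(BJ)/def2-SVP, 40.0 kcal/mol at B3LYP/6-31G(d), 38.0 kcal/mol at M06-2X/6-311+G(d,p), 37.5 kcal/mol at ωB97X-D/6-311+G(d,p) and 38.3 kcal/mol at ωB97X-D/def2-TZVP. The blind forecast of 32.0 kcal/mol for the barrier in free energy (low modes after Grimme, 1 atm) above the separated molecules at ωB97X-D/def2-TZVP//B3LYP-D3(BJ)/def2-SVP in the gas phase came out 6.3 kcal/mol too low.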